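In `[H]/N=[CH:7]\[CH3:2].C[C:4](C)=[CH2:9]>>N=[C:7]=[CH2:2].C[CH:4](C)[CH3:9]`, C4-H7 forms, C9-H2 forms, C7-H7 breaks and C2-H2 breaks. This step is classed by the bonds that change in it: two carbon-hydrogen bonds form, two carbon-hydrogen bonds break, a carbon-carbon single bond becomes a double bond and a carbon-carbon double bond becomes a single bond; the other members are steps that start from two molecules, taken from a public data set and computed anew, that share this pattern. The sorting looks at the changing bonds and at which of them share an atom, at nothing beyond in the molecules; the members hold up to 10 non-hydrogen atoms. One molecule is ethanimine, a two-carbon imine. Its C7 carries H7, a doubly bonded nitrogen with a hydrogen of its own, and the methyl carbon C2, one of whose three hydrogens is H2. The other molecule is isobutene, whose C4 carries two methyl groups and is doubly bonded to the methylene end C9. The step takes one hydrogen from each carbon of ethanimine and places one on each carbon of the isobutene double bond: H7 ends on C4 and the former H2 on C9. C2-C7 rises to a double bond, and C4-C9 drops to a single bond. At the saddle point the reacting atoms C2, C7, H7, C4, C9 and H2 form a ring of six atoms. The products are a ketenimine, in which C7 now bears only C2 and the nitrogen and C2 bears two hydrogens, and isobutane, in which C4 bears a hydrogen beside its two methyl groups and C9 is a third methyl group. The two barriers told here count from the separated molecules; in this class two molecules meet at the saddle point; all at B3LYP-D3(BJ)/def2-SVP in the gas phase, the geometries and harmonic frequencies too. To the electronic barrier is added the change in zero-point energy, the energy that a molecule's vibrations keep even at absolute zero. For this step the calculation gives 54.4 kcal/mol in electronic energy and 50.7 kcal/mol with zero-point energy: its correction is -3.7 kcal/mol. Four in five of 74 counted steps of the class show a correction from -4.0 kcal/mol to -2.7 kcal/mol, median -3.3 kcal/mol; this step's correction lies inside that range. With 3.3 kcal/mol taken off, the electronic barrier met the barrier with zero-point energy within 0.7 kcal/mol in at least four of five counted steps; the same serves for a further step of the class. On this step the rule predicts 51.1 kcal/mol, the calculation finds 50.7 kcal/mol, 0.4 kcal/mol away, inside the margin.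

How often such an estimate holds was counted on some computed cases of the class; for further cases it may hold less often.

With the geometries unchanged, a better level, ωB97M-V/def2-TZVP, gives this step an electronic barrier of 63.8 kcal/mol.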